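`[H]/N=[C:5](\[N:8]=[C:7](C)C)[O:4]C`

Four atoms make up the ring in which the bonds change at the saddle point: O4, C5, N8 and C7. In the reactant `[H]/N=[C:5](\[N:8]=[C:7](C)C)[O:4]C` the methoxy oxygen O4 sits on C5, the carbon that also carries the imine nitrogen with its hydrogen, and N8 links C5 to the carbon C7 that bears two methyl groups. In the product `C[O:4][C:7](C)(C)[N:8]=[C:5]=N` the methoxy group stands on C7. The step is thus a shift of the methoxy group across the three-atom unit from C5 over N8 to C7: C7-O4 forms and C5-O4 breaks. As drawn, C7-N8 drops to a single bond and C5-N8 rises to a double bond, leaving C5 doubly bonded to both of its nitrogen neighbours.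

The saddle point and the minima on both sides of it were optimised once; every other level enters as a single point on those structures. For the energies, the level is B3LYP-D3(BJ)/def2-SVP in the gas phase and the energies are given in electronic energy, unless something else is named; a barrier is counted from the minimum at the reactant end of the path. Two questions are open for this case. How high is the barrier of the methoxy shift at the level of the geometries? What do the other three levels give for it on the same structures?

For the barriers, keeping the structures of the saddle point and of the minima on both sides as B3LYP-D3(BJ)/def2-SVP gave them, the barrier in electronic energy above the minimum at the reactant end of the path in the gas phase is 49.8 kcal/mol at B3LYP-D3(BJ)/def2-SVP, 50.7 kcal/mol at B3LYP/def2-SVP, 51.4 kcal/mol at M06-2X/def2-TZVP and 49.4 kcal/mol at ωB97M-V/def2-TZVP.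

The reaction energies are taken in the same order of levels. The geometries' own level yields a reaction energy in electronic energy between the minima at the two ends of the path at B3LYP-D3(BJ)/def2-SVP in the gas phase that comes to 8.7 kcal/mol. Next comes a reaction energy in electronic energy between the minima at the two ends of the path at B3LYP/def2-SVP//B3LYP-D3(BJ)/def2-SVP in the gas phase that comes to 9.3 kcal/mol. The third level in the series has a reaction energy in electronic energy between the minima at the two ends of the path at M06-2X/def2-TZVP//B3LYP-D3(BJ)/def2-SVP in the gas phase that comes to 7.8 kcal/mol. The fourth has a reaction energy in electronic energy between the minima at the two ends of the path at ωB97M-V/def2-TZVP//B3LYP-D3(BJ)/def2-SVP in the gas phase that comes to 9.3 kcal/mol.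

What remains is the shift of the barrier against the geometries' own level, one level at a time. In electronic energy in the gas phase, the change from B3LYP-D3(BJ)/def2-SVP to B3LYP/def2-SVP//B3LYP-D3(BJ)/def2-SVP moves the barrier, counted from the minimum at the reactant end of the path, by 0.9 kcal/mol, which counts as about the same. In electronic energy in the gas phase, the change from B3LYP-D3(BJ)/def2-SVP to M06-2X/def2-TZVP//B3LYP-D3(BJ)/def2-SVP raises the barrier, counted from the minimum at the reactant end of the path, by 1.6 kcal/mol. In electronic energy in the gas phase, the change from B3LYP-D3(BJ)/def2-SVP to ωB97M-V/def2-TZVP//B3LYP-D3(BJ)/def2-SVP moves the barrier, counted from the minimum at the reactant end of the path, by 0.5 kcal/mol, which counts as about the same.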